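The reactant `C=[C:8]([CH3:1])/[N:9]=[C:2](\[CH3:4])N` is a chain built around the nitrogen N9. On one side N9 is joined by a single bond to C8, which carries the methyl carbon C1 and a terminal methylene group. On the other side N9 is joined by a double bond to C2, which carries an amino group and a methyl group whose carbon is C4, with H4 as one of its hydrogens. With labels the reactant is written `C=[C:8](/[N:9]=[C:2](/N)[CH3:4])[CH3:1]`. The products are `C=[C:8]=[N:9][C:2](=[CH2:4])N` and methane, `[CH4:1]`. Reading one side against the other gives the changes. H4 leaves C4, so C4-H4 breaks. The methyl carbon leaves the chain, so C1-C8 breaks. The new bond C1-H4 forms and completes the methane. In the chain that remains, C4-C2 rises to a double bond, C2-N9 drops to a single bond, and C8-N9 rises to a double bond. The reacting atoms C1, C8, N9, C2, C4 and H4 form a ring of six atoms at the transition state.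

From the structures one would expect a demanding step. The forecaster reasoned that a methyl group on a trigonal carbon is bound by a strong bond and could stabilise no developing charge. It reasoned that methane offers no pi system to help the hydrogen arrive, and that the amino and vinyl groups would give only mild help. The barrier was therefore expected to be of the kind met in thermal extrusions of alkanes. On the sequence, the forecaster argued that C1 could not accept H4 while still bound to C8, since it would then carry five bonds. The forecaster concluded that C1-C8 should stretch and weaken first, and that the hydrogen transfer should be completed afterwards. The forecaster judged that the new pi bonds would not repay the two broken bonds, so that the transition state should be late. A single passage with no intermediate was expected.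

Two conventions are needed to follow the path: barriers are counted from the minimum at the reactant end of the path; unless something else is named they are given in electronic energy, in the gas phase, at B3LYP-D3(BJ)/def2-SVP, and the bond orders are of Wiberg's kind, in the IAO basis. The place to begin is the reactant end, with the distance between H4 and the methyl carbon that is to receive it: 3% into the stretch of the path in which the bonds change, the electronic energy at B3LYP-D3(BJ)/def2-SVP in the gas phase stands at 30.3 kcal/mol above the minimum at the reactant end of the path; C1-H4 is 1.98 Å long (bond order 0.02), C4-H4 is 1.09 Å long (0.91), C1-C8 is 1.82 Å long (0.91). What to look at next is the top of the profile. Regarding its position, the transition state lies at 55% of the stretch of the path in which the bonds change. At that point the calculation finds a barrier in electronic energy above the minimum at the reactant end of the path at B3LYP-D3(BJ)/def2-SVP in the gas phase that comes to 80.9 kcal/mol. A single-point energy on the same geometry yields a barrier in electronic energy above the minimum at the reactant end of the path at ωB97M-V/def2-TZVP//B3LYP-D3(BJ)/def2-SVP in the gas phase that comes to 86.3 kcal/mol. The blind forecast of 70.0 kcal/mol for the barrier in electronic energy above the minimum at the reactant end of the path at B3LYP-D3(BJ)/def2-SVP in the gas phase was 10.9 kcal/mol too low. On the character of the saddle point, the blind forecast that the transition state would be late does not hold: judged by how far the bond changes have come, the transition state is central. Where does each of the three sigma bonds pass its midpoint? For the bond to the departing methyl group, C1-C8 reaches half of its change at 49% of the stretch of the path in which the bonds change. For the two bonds to the hydrogen, C4-H4 reaches half of its change at 52% of that stretch, and C1-H4 reaches half of its change at 54% of that stretch. As to the sequence, the blind forecast that C1-C8 would change before C1-H4 along the path stays open: the calculation does not settle it. The remaining question concerns the form of the profile, and here the forecast that the path would run in one stage holds: the path has a single stage. Beyond the top, the thing to inspect is the methane and its distance from the chain at the product end: 99% into the stretch of the path in which the bonds change, the electronic energy at B3LYP-D3(BJ)/def2-SVP in the gas phase stands at 56.0 kcal/mol above the minimum at the reactant end of the path; C1-H4 is 1.11 Å long (bond order 0.90), C4-H4 is 1.93 Å long (0.05), C1-C8 is 2.53 Å long (0.04).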